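On seeing `CO[C:1](=O)[C:6]#[N:9]` beside `[C-:6]#[N+:9][C:1](=O)OC`, the forecaster thought of a shift of the ester carbon along the cyano group. The drawn structures show what has to happen. C1 carries the methoxy group and the carbonyl oxygen, and in the starting material it is tied to C6, the carbon end of the cyano group. In the product it is tied to N9, the nitrogen end. C1-C6 breaks and C1-N9 forms, and there is no second reagent to help. With labels the step reads `CO[C:1](=O)[C:6]#[N:9]>>CO[C:1](=O)[N+:9]#[C-:6]`.

The forecaster reasoned that the path would have to pass through a triangle, with C1 held over the cyano group and partly bonded to both of its ends. It expected a costly climb, since in its view the migrating carbon would have to give up its old bond before the new one could pay anything back. The forecaster pictured the saddle point as an acylium-like fragment next to a cyanide anion lying side-on. It argued that the two oxygens on C1 should feed electrons into the orbital that empties on C1, and that the cyanide part should carry the negative charge over both of its ends. The forecaster concluded that this ionic help should bring the barrier under that of a simple alkyl cyanide. On the geometry, the forecaster reasoned that both partial bonds in the bridge would be stretched and close to each other in length, with the forming bond expected to be the slightly shorter of the two. The forecaster thought that the product side would pull on the saddle point, but it judged that the even-looking bridge should outweigh this, so it guessed a central transition state.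

Now to the calculation, geometry before energy. The reacting atoms form a ring of three atoms at the saddle point, as the drawn change demands. The old bond starts with C1-C6 at 1.48 Å at the reactant end of the path, and the new one ends with C1-N9 at 1.41 Å at the product end of the path. Between these two ends, the calculation gives C1-N9 at 1.88 Å and C1-C6 at 1.87 Å at the transition state. The saddle point has a single imaginary frequency of 497i cm-1, and in that motion C1-N9 makes up 50% of the stretching of the two forming and breaking bonds in the imaginary mode.

How much bonding is left in the triangle? A word on the measure: bond orders are Wiberg bond orders in the IAO basis and charges are IAO charges, at B3LYP-D3(BJ)/def2-SVP. The calculation gives a bond order of 0.42 for C1-C6 at the transition state and a bond order of 0.35 for C1-N9. The cyano group itself shows a bond order of 2.50 for C6-N9. As an overall gauge, the two forming and breaking bonds have made 47% of their change in bond order on average. For the course of the change, along the path the bonds change in one stage.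

The ionic picture can be set beside the charges. The calculation puts 0.51 e on C1 at the reactant end of the path and 0.60 e on C1 at the transition state. For the two ends of the cyano group at the saddle point it gives -0.09 e on C6 and -0.24 e on N9.

That leaves the cost of the climb. On the convention: what follows is electronic energy at ωB97M-V/def2-TZVP on geometries from B3LYP-D3(BJ)/def2-SVP in the gas phase wherever nothing else is named, with each barrier counted from the minimum at the reactant end of the path. The calculation gives a 43.1 kcal/mol barrier in electronic energy above the minimum at the reactant end of the path at ωB97M-V/def2-TZVP//B3LYP-D3(BJ)/def2-SVP in the gas phase. For the whole step it gives a reaction energy of 12.6 kcal/mol in electronic energy between the minima at the two ends of the path at ωB97M-V/def2-TZVP//B3LYP-D3(BJ)/def2-SVP in the gas phase.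

The guesses can now be taken one at a time. On the new bond, the blind forecast of 1.88 Å for C1-N9 at the transition state came out exactly right, which counts as a hit. On the old bond, the forecast of 1.92 Å for C1-C6 came out 0.05 Å too long, which counts as a hit. On the place of the saddle point along the path, the blind forecast that the transition state would be central holds: the saddle point is central. On the height of the climb, the blind forecast of 37.0 kcal/mol for the barrier in electronic energy above the minimum at the reactant end of the path at ωB97M-V/def2-TZVP//B3LYP-D3(BJ)/def2-SVP in the gas phase came out 6.1 kcal/mol too low.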